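Describe the transition state and the energy profile of the step `O=[C:5]=[C:7](Cl)Cl.CC(C)(C)[C:9]#[C:1]C>>CC(C)(C)[C:9]1=[C:1](C)[C:5](=O)[C:7]1(Cl)Cl`. Of the two new carbon-carbon bonds, which has come further by the time the saddle point is reached?

The step drawn here, read from left to right, is a [2+2] cycloaddition of a ketene with an alkyne to a cyclobutenone. Partner A is `O=[C:5]=[C:7](Cl)Cl`, which bears C5 and C7, and partner B is `C[C:1]#[C:9]C(C)(C)C`, which bears C1 and C9.

Read the drawing atom by atom. C5 is the carbonyl carbon of partner A, bonded to the oxygen and doubly bonded to C7, and C7 carries both chlorine atoms. In partner B, a triple bond joins C1 and C9; C1 bears a methyl group and C9 a tert-butyl group. Two bonds form, C7-C9 and C5-C1. C7-C5 drops to a single bond, and C1-C9, drawn triple on the left, is drawn double on the right. The product holds a four-membered ring. Its carbonyl group sits at C5 and both chlorine atoms at C7. Do the two new bonds grow in step, or does one of them run ahead? Which partner gives electrons on the way? How high is the barrier?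

Here by bond order is meant the Wiberg bond order in the IAO basis, by charge the IAO charge, at B3LYP-D3(BJ)/def2-SVP. The optimised structure of the saddle point, with a single imaginary frequency of 60i cm-1, has 2.76 Å for C7-C9 and 1.70 Å for C5-C1 at the transition state. At the transition state, C5-C1 is further along than C7-C9, because the bond order of C7-C9 at the transition state, 0.12, is smaller than that of C5-C1, 0.58. In the calculation, C7-C9 stands at 12% of its change in bond order at the transition state, and C5-C1 stands at 57% of its change in bond order. The two forming bonds have made 35% of their change in bond order on average, and this is an early transition state. The two bonds within the partners stand at a C7-C5 bond order of 1.40 at the transition state and a C1-C9 bond order of 2.18.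

As for the electrons, partner B has given up 0.37 e of charge at the transition state, and partner A has taken up 0.37 e of charge at the transition state.

For the energies, unless the sentence names something else, read every energy as electronic energy at ωB97M-V/def2-TZVP on geometries from B3LYP-D3(BJ)/def2-SVP in the gas phase and every barrier as measured from the complex of the two partners. The calculation gives a barrier of 15.8 kcal/mol at ωB97M-V/def2-TZVP//B3LYP-D3(BJ)/def2-SVP in the gas phase, in electronic energy, above the complex of the two partners. At the end of the step stands a -52.5 kcal/mol reaction energy at ωB97M-V/def2-TZVP//B3LYP-D3(BJ)/def2-SVP in the gas phase, in electronic energy, between the minima at the two ends of the path.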